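`C/[C:3]([CH3:7])=[CH:9]/[CH:6]=[N:8]/c1ccoc1`

C3 carries two methyl groups, one of them built on C7, and a double bond to C9. C9 bears one hydrogen and is joined to C6. C6 bears one hydrogen and has a double bond to N8, and N8 carries a furan ring. The chain from C7 to N8 thus runs through C3, C9 and C6, and H7 is one of the hydrogens on C7. The step as drawn is `C/[C:3]([CH3:7])=[CH:9]/[CH:6]=[N:8]/c1ccoc1>>C[C:3](=[CH2:7])/[CH:9]=[CH:6]\[NH:8]c1ccoc1`.

As drawn, from left to right, this step is a [1,5] sigmatropic shift of hydrogen from a methyl group, cis to the imine carbon and facing the lone pair of nitrogen, to the nitrogen of a 1-azadiene, giving a dienamine.

The H7-C7 bond breaks and the H7-N8 bond forms. C7-C3 rises to a double bond, C3-C9 drops to a single bond, C9-C6 rises to a double bond and C6-N8 drops to a single bond. In the structure on the right, N8 bears the former H7 and the furan ring, and C7 is a methylene end.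

The forecaster reasoned that a hydrogen moving across a conjugated chain would go in one concerted event. No intermediate was expected, so the path should have a single stage. The forecaster pictured H7 partly bonded to both termini at the saddle point. With no reason for an asymmetric character, the two bonds should change together. The forecaster judged that imine and dienamine would lie at comparable energy, and that the transition state would sit near the middle of the path. The forecaster reasoned that the electronegative nitrogen should lower the barrier, but that the methyl carbon, mistakenly taken as unactivated when it is in fact allylic, would work against this.

Now to the path, from the reactant end onward. The level is B3LYP-D3(BJ)/def2-SVP in the gas phase, the energies are given in electronic energy and a barrier is counted from the minimum at the reactant end of the path, unless something else is named. The bond orders are of Wiberg's kind, in the IAO basis and the charges are IAO charges. At H7, between C7 and N8, the point at 25% of the stretch of the path in which the bonds change has an electronic energy at B3LYP-D3(BJ)/def2-SVP in the gas phase of 16.9 kcal/mol above the minimum at the reactant end of the path, with 1.63 Å for H7-N8 (bond order 0.15), 1.14 Å for H7-C7 (0.77).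

Where does the transition state lie? The transition state is reached at 43% of the stretch of the path in which the bonds change. As for the place of the saddle point between the two ends, the blind forecast that the transition state would be central holds: at the transition state the two forming and breaking bonds stand, on average, at 52% of their change in bond order; under 40% counts as early and over 60% as late, so it is central; the per cent of the stretch measures something else, the place on the way.

And how far along are H7-C7 and H7-N8 there? At the transition state, H7-C7 and H7-N8 are about equally far along. Over the stretch as a whole, H7-C7 reaches half of its change at 42% of the stretch of the path in which the bonds change, and H7-N8 reaches half of its change at 43% of that stretch. On the sequence of the two bonds, the blind forecast that the two bonds would change together along the path is left without a verdict here. The forecast that the path would run in one stage holds: the path has a single stage.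

How high is the barrier? The calculation gives a 29.7 kcal/mol barrier in electronic energy above the minimum at the reactant end of the path at ωB97M-V/def2-TZVP//B3LYP-D3(BJ)/def2-SVP in the gas phase. The path itself shows a 26.1 kcal/mol barrier in electronic energy above the minimum at the reactant end of the path at B3LYP-D3(BJ)/def2-SVP in the gas phase. The blind forecast of 30.0 kcal/mol for the barrier in electronic energy above the minimum at the reactant end of the path at B3LYP-D3(BJ)/def2-SVP in the gas phase was 3.9 kcal/mol too high.

Back at H7, between N8 and C7, the point at 94% of the stretch of the path in which the bonds change has an electronic energy at B3LYP-D3(BJ)/def2-SVP in the gas phase of 10.7 kcal/mol above the minimum at the reactant end of the path, with 1.02 Å for H7-N8 (bond order 0.82), 1.93 Å for H7-C7 (0.06). The path goes on beyond the point at 94% of that stretch: the energy there is still 7.4 kcal/mol above the minimum at the product end of the path. The step has a reaction energy of 3.3 kcal/mol in electronic energy between the minima at the two ends of the path at B3LYP-D3(BJ)/def2-SVP in the gas phase. At this level and between these minima, the dienamine lies somewhat higher relative to the imine than the forecast of comparable energy suggested.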